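Let us look at the molecule together, starting from the drawing: `C/[CH:4]=[CH:3]/[CH2:2][O:1]/[CH:5]=[CH:6]/c1cccnc1`. What sits where? O1 is the centre of an ether. On one side it carries the methylene carbon C2. C2 is bonded to C3, C3 is doubly bonded to C4, and C4 bears a methyl group. On the other side O1 is attached to C5, which is doubly bonded to C6, and C6 bears a pyridine ring, joined through a ring carbon that is not next to the nitrogen. You see two alkenes, then, tied to each other through an oxygen and a methylene group.

Now the product, `C[C@@H:4]([CH:3]=[CH2:2])[C@H:6](c1cccnc1)[CH:5]=[O:1]`. Which bonds must change to get there? C6-C4 forms. O1-C2 breaks. C5-O1 rises to a double bond, and that gives you the aldehyde. C2-C3 rises to a double bond, and that gives you the terminal vinyl group. C6-C5 drops to a single bond, and C3-C4 drops to a single bond. C4 and C6 both end up as stereocentres, side by side, one with the methyl group and one with the pyridine ring. At the transition state the reacting atoms form a ring of six atoms, and the calculation has it as a boat.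

What is open? Three things. Where on the way does the transition state lie? How high is it? And do the breaking bond and the forming bond change as a pair, or one after the other?

Two conventions are needed for what comes. For the bonds, by bond order is meant the Wiberg bond order in the IAO basis, by charge the IAO charge. For the energies, the level is B3LYP-D3(BJ)/def2-SVP in the gas phase and the energies are given in electronic energy, unless something else is named; a barrier is counted from the minimum at the reactant end of the path.

Walk along the path from the reactant end, and keep your eye on the two ends of the six-atom ring: the ether bond on one side, the gap between the two carbon atoms on the other. What do they look like at the top? In the calculation, 40% into the stretch of the path in which the bonds change, the electronic energy at B3LYP-D3(BJ)/def2-SVP in the gas phase stands at 27.0 kcal/mol above the minimum at the reactant end of the path; C6-C4 is 2.52 Å long (bond order 0.24), O1-C2 is 2.09 Å long (0.30). And where is the top? Just there: the transition state comes at 40% of the stretch of the path in which the bonds change.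

How high is that as a barrier? The path's own level yields a 27.0 kcal/mol barrier in electronic energy above the minimum at the reactant end of the path at B3LYP-D3(BJ)/def2-SVP in the gas phase. A second energy on the same geometry comes out as a 33.8 kcal/mol barrier in electronic energy above the minimum at the reactant end of the path at ωB97M-V/def2-TZVP//B3LYP-D3(BJ)/def2-SVP in the gas phase.

Go on now toward the product end and look at the same two distances again. What has become of the ether oxygen and its former methylene partner, and what of the two carbon atoms? Close to the end, 96% into the stretch of the path in which the bonds change, the electronic energy at B3LYP-D3(BJ)/def2-SVP in the gas phase stands at 7.4 kcal/mol above the minimum at the reactant end of the path; C6-C4 is 1.75 Å long (bond order 0.84), O1-C2 is 2.60 Å long (0.02).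

That leaves the question of sequence. Which of the two moves first? Computed bond orders followed from one end to the other settle it: along the path O1-C2 changes before C6-C4.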